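In the open-chain reactant of `CO/[CH:9]=[CH:2]/COC/[CH:6]=[C:8](\C)[CH:5]=[CH2:3]>>CO[C@@H:9]1[CH2:3][CH:5]=[C:8](C)[C@@H:6]2COC[C@H:2]21`, a methoxy group sits on C9 and a methyl group sits on C8. C3 is a terminal methylene carbon with no substituent beyond its neighbour C5. C2 and C6 each carry a methylene group, and those two methylene groups are joined through one oxygen atom, which ties the two reacting parts into a single chain. The step drawn here, read from left to right, is an intramolecular Diels-Alder reaction. C3-C9 and C6-C2 are the new bonds. C9-C2 drops to a single bond, C3-C5 drops to a single bond, and C8-C6 drops to a single bond, while C5-C8 rises to a double bond. The product carries a six-membered carbon ring fused to a five-membered ring that holds the oxygen. At the saddle point the ring fusion is trans.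

How high does that saddle point stand above the reactant? And how does the figure move from one kind of energy to the next? Unless the sentence names something else, read every energy as electronic energy at ωB97M-V/def2-TZVP on geometries from B3LYP-D3(BJ)/def2-SVP in the gas phase and every barrier as measured from the reactant at its lowest located minimum. On that footing the saddle point has a 34.8 kcal/mol barrier above the reactant at its lowest located minimum, in electronic energy at ωB97M-V/def2-TZVP//B3LYP-D3(BJ)/def2-SVP in the gas phase. The first correction brings a 34.4 kcal/mol barrier above the reactant at its lowest located minimum, in electronic energy with zero-point energy at ωB97M-V/def2-TZVP//B3LYP-D3(BJ)/def2-SVP in the gas phase.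

The enthalpy of activation is the enthalpy of the saddle point minus that of the reactant: the electronic energy difference plus the differences in zero-point energy and thermal energy, at constant pressure. For this saddle point the calculation has a 33.5 kcal/mol barrier above the reactant at its lowest located minimum, in enthalpy at ωB97M-V/def2-TZVP//B3LYP-D3(BJ)/def2-SVP in the gas phase. Beyond that stands a 36.4 kcal/mol barrier above the reactant at its lowest located minimum, in free energy (harmonic, 1 atm) at ωB97M-V/def2-TZVP//B3LYP-D3(BJ)/def2-SVP in the gas phase. The treatment of the low modes comes in with a 35.5 kcal/mol barrier above the reactant at its lowest located minimum, in free energy (low modes after Grimme, 1 atm) at ωB97M-V/def2-TZVP//B3LYP-D3(BJ)/def2-SVP in the gas phase. The standard state is the final choice, and with it the harmonic treatment has a 36.4 kcal/mol barrier above the reactant at its lowest located minimum, in free energy (harmonic, 1 M) at ωB97M-V/def2-TZVP//B3LYP-D3(BJ)/def2-SVP in the gas phase. The treatment of the low modes then has a 35.5 kcal/mol barrier above the reactant at its lowest located minimum, in free energy (low modes after Grimme, 1 M) at ωB97M-V/def2-TZVP//B3LYP-D3(BJ)/def2-SVP in the gas phase.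

The step has a reaction energy that comes to -36.8 kcal/mol between the minima at the two ends of the path, in electronic energy at ωB97M-V/def2-TZVP//B3LYP-D3(BJ)/def2-SVP in the gas phase. It has a reaction energy that comes to -32.5 kcal/mol between the minima at the two ends of the path, in electronic energy at B3LYP-D3(BJ)/def2-SVP in the gas phase.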